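The ring of atoms in which the bonds change has four members, all of them carbon: `O[CH:2]1[CH:1]=[CH:5][CH:3]1O>>O/[CH:2]=[CH:1]/[CH:5]=[CH:3]/O`.

A carbon-carbon bond breaks, two carbon-carbon single bonds become double bonds and a carbon-carbon double bond becomes a single bond: this step and the other members of its class, steps that start from one molecule, taken from a public data set and computed anew, share this pattern of bonds.

The sorting looks at the changing bonds and at which of them share an atom, at nothing beyond in the molecule; the members hold up to 10 non-hydrogen atoms.

What is the starting molecule? It is `O[CH:2]1[CH:1]=[CH:5][CH:3]1O`, a four-membered carbon ring that runs C2, C1, C5, C3 and back to C2. C1 and C5 share the one double bond of the ring, and each of them bears a single hydrogen. C2 and C3 are the two saturated ring carbons. They are joined to each other by a single bond, and each bears one hydroxyl group and one hydrogen.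

Which bond is lost? C2-C3 breaks. This is the ring bond between the two carbons that carry the hydroxyl groups, and with it gone the ring is open.

What happens to the other ring bonds? C2-C1 rises to a double bond, C3-C5 rises to a double bond, and C1-C5 drops to a single bond.

What is the product? It is `O/[CH:2]=[CH:1]/[CH:5]=[CH:3]/O`, an open chain of four carbons with C2 and C3 at its ends. Each end carbon now bears a hydroxyl group on a double bond, and both double bonds are drawn E.

What shape do the reacting atoms take at the saddle point? C2, C1, C5 and C3 form a ring of four atoms there.

Both barriers count from the minimum at the reactant end of the path, at B3LYP-D3(BJ)/def2-SVP in the gas phase, with geometries and harmonic frequencies of that level; in this class one molecule passes through the saddle point.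

Zero-point energy is what a molecule's vibrations keep at absolute zero; a barrier takes in its change from starting point to saddle point.

This step's barrier goes from 16.8 kcal/mol in electronic energy to 15.7 kcal/mol with zero-point energy: by -1.1 kcal/mol.

35 steps of the class are counted: their median correction is -1.6 kcal/mol, and four of five run from -2.1 kcal/mol to -1.2 kcal/mol; this step's correction lies over that range.

With 1.6 kcal/mol taken off, the electronic barrier met the barrier with zero-point energy within 0.5 kcal/mol in at least four of five counted steps; the same serves for a further step of the class.

Here: 16.8 kcal/mol less 1.6 kcal/mol leaves 15.2 kcal/mol, against 15.7 kcal/mol computed: 0.5 kcal/mol apart, inside the margin; the margin is the longer of that range's two sides from the median, so a step beyond the end nearer the median can still lie inside it.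

How often such an estimate holds was counted on some computed cases of the class; for further cases it may hold less often.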